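Let us begin with what is drawn on the board. In `C[C:6](=[O:5])[C:9](c1ccco1)=[C:4]=[O:7]`, C9 carries a furan ring and is bonded to the ketene carbon C4, which holds O7, and to C6, which holds a methyl group and the carbonyl oxygen O5. In `CO[C:3]#[CH:10]`, C3 carries a methoxy group, and C10 at the other end of the triple bond carries a hydrogen. The ring we are drawing toward is `CO[c:3]1[o:5][c:6](C)[c:9](-c2ccco2)[c:4](=[O:7])[cH:10]1`. Two bonds form, O5-C3 and C4-C10.

As drawn, from left to right, this step is a [4+2] cycloaddition of an alpha-oxoketene with an alkyne to a 4H-pyran-4-one.

The forecaster reasoned that C4 would be a soft and strongly electrophilic site. It reasoned that the methoxy group would donate into the triple bond and leave excess electron density on C10. It thought that C3 would be the electron-poor end and that O5 would be only a weak nucleophile. The natural opening move should then be attack of C10 on C4, and O5-C3 should lag and form on the far side of the saddle. The forecaster argued that O5 would be in position to capture C3 as charge developed; it concluded that the path would run in one stage with one saddle. Because C4 should be so electrophilic and the alkyne so nucleophilic, the barrier above the complex should be low. The forecaster expected a central transition state.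

Now we go to the calculation and walk the path from the reactant end. Unless something else is named, an energy here is an electronic energy at B3LYP-D3(BJ)/def2-SVP in the gas phase, and a barrier is counted from the complex of the two partners. Charges are IAO charges and bond orders are Wiberg bond orders in the IAO basis. Keep your eye on O5-C3 and C4-C10: at 1% of the stretch of the path in which the bonds change the electronic energy at B3LYP-D3(BJ)/def2-SVP in the gas phase is 10.8 kcal/mol above the complex of the two partners, with O5-C3 at 2.69 Å (bond order 0.01), C4-C10 at 2.46 Å (0.11).

Where does the transition state lie? The transition state lies at 18% of the stretch of the path in which the bonds change. The blind forecast that the transition state would be central does not hold: judged by how far the bond changes have come at the transition state, 15% on average (under 40% early, over 60% late), the transition state is early; the per cent of the stretch says where it lies on the way, which is another measure.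

How many stages does the path run in? The blind forecast that the path would run in one stage holds: the path runs in one stage.

And the two new bonds, O5-C3 and C4-C10: do they change together or one after the other? The forecast that C4-C10 would change before O5-C3 along the path holds: along the path O5-C3 lags behind C4-C10. C4-C10 is half changed at 31% of the stretch of the path in which the bonds change, while O5-C3 is half changed at 70% of that stretch.

How high is the saddle? The calculation arrives at a barrier of 17.6 kcal/mol in electronic energy above the complex of the two partners at ωB97M-V/def2-TZVP//B3LYP-D3(BJ)/def2-SVP in the gas phase. Beside it stands a barrier of 12.8 kcal/mol in electronic energy above the complex of the two partners at B3LYP-D3(BJ)/def2-SVP in the gas phase. The blind forecast of 12.0 kcal/mol for the barrier in electronic energy above the complex of the two partners at B3LYP-D3(BJ)/def2-SVP in the gas phase was 0.8 kcal/mol too low, which counts as a hit.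

Back on the path, we look at O5-C3 again: at 76% of the stretch of the path in which the bonds change the electronic energy at B3LYP-D3(BJ)/def2-SVP in the gas phase is 18.8 kcal/mol below the complex of the two partners, with O5-C3 at 1.82 Å (bond order 0.64), C4-C10 at 1.51 Å (0.98).

The point at 76% of that stretch is not the path's end: its energy stands 51.3 kcal/mol above the minimum at the product end of the path. The calculation gives a -70.1 kcal/mol reaction energy in electronic energy between the minima at the two ends of the path at B3LYP-D3(BJ)/def2-SVP in the gas phase.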